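In `OC[C:8]#[CH:6].C[S:4][OH:3]>>C[S@:4]([C:8](CO)=[CH2:6])=[O:3]`, two bonds have to be made, C8-S4 and C6-H3, and one has to be broken, O3-H3. The hydrogen H3 moves from O3 of `C[S:4][OH:3]` to the terminal carbon C6 of `[CH:6]#[C:8]CO`, while S4 attaches to the inner alkyne carbon C8, the one that bears the hydroxymethyl group. C6-C8 is drawn as a triple bond in the alkyne and as a double bond in the product, and S4 keeps its methyl group and its oxygen O3, with S4-O3 going from a single to a double bond.

The step drawn here, read from left to right, is a syn addition of a sulfenic acid to an alkyne over five centres, giving the vinyl sulfoxide.

Three questions stand open. How high is the saddle point of this step? How does that height change from one kind of energy to the next? From which starting point is it counted?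

Energies are given in electronic energy at ωB97M-V/def2-TZVP//B3LYP-D3(BJ)/def2-SVP in the gas phase and a barrier is counted from the separated molecules, unless something else is named. On this convention the calculation gives a barrier that comes to 10.3 kcal/mol in electronic energy above the separated molecules at ωB97M-V/def2-TZVP//B3LYP-D3(BJ)/def2-SVP in the gas phase. The bare electronic energy is the bottom rung of a ladder on which the vibrational terms enter one by one. Zero-point energy enters next and yields a barrier that comes to 9.5 kcal/mol in electronic energy with zero-point energy above the separated molecules at ωB97M-V/def2-TZVP//B3LYP-D3(BJ)/def2-SVP in the gas phase. The enthalpy is the following rung, with a barrier that comes to 8.6 kcal/mol in enthalpy above the separated molecules at ωB97M-V/def2-TZVP//B3LYP-D3(BJ)/def2-SVP in the gas phase. The harmonic free energy gives a barrier that comes to 21.9 kcal/mol in free energy (harmonic, 1 atm) above the separated molecules at ωB97M-V/def2-TZVP//B3LYP-D3(BJ)/def2-SVP in the gas phase. The treatment of the low modes after Grimme gives a barrier that comes to 22.1 kcal/mol in free energy (low modes after Grimme, 1 atm) above the separated molecules at ωB97M-V/def2-TZVP//B3LYP-D3(BJ)/def2-SVP in the gas phase. A standard state for dissolved species is the fixed concentration, taken on the molar scale, to which the free energy of every species is referred. On the molar scale the harmonic treatment leads to a barrier that comes to 20.0 kcal/mol in free energy (harmonic, 1 M) above the separated molecules at ωB97M-V/def2-TZVP//B3LYP-D3(BJ)/def2-SVP in the gas phase. The treatment after Grimme on that scale leads to a barrier that comes to 20.2 kcal/mol in free energy (low modes after Grimme, 1 M) above the separated molecules at ωB97M-V/def2-TZVP//B3LYP-D3(BJ)/def2-SVP in the gas phase.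

Every one of these numbers starts from the separated molecules. The two partners also form a complex, and this minimum at the reactant end of the path is a starting point of its own. How high does the same saddle point stand above it? The electronic energy from this zero gives a barrier that comes to 18.9 kcal/mol in electronic energy above the complex of the two partners at ωB97M-V/def2-TZVP//B3LYP-D3(BJ)/def2-SVP in the gas phase. Zero-point energy there yields a barrier that comes to 16.8 kcal/mol in electronic energy with zero-point energy above the complex of the two partners at ωB97M-V/def2-TZVP//B3LYP-D3(BJ)/def2-SVP in the gas phase. The enthalpy from the same minimum yields a barrier that comes to 15.8 kcal/mol in enthalpy above the complex of the two partners at ωB97M-V/def2-TZVP//B3LYP-D3(BJ)/def2-SVP in the gas phase. The harmonic free energy gives a barrier that comes to 18.9 kcal/mol in free energy (harmonic, 1 atm) above the complex of the two partners at ωB97M-V/def2-TZVP//B3LYP-D3(BJ)/def2-SVP in the gas phase. The treatment after Grimme gives a barrier that comes to 18.2 kcal/mol in free energy (low modes after Grimme, 1 atm) above the complex of the two partners at ωB97M-V/def2-TZVP//B3LYP-D3(BJ)/def2-SVP in the gas phase.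

What remains is the other end of the path, the vinyl sulfoxide `C=C(CO)[S@@](C)=O`. The path has a -16.0 kcal/mol reaction energy in electronic energy between the minima at the two ends of the path at B3LYP-D3(BJ)/def2-SVP in the gas phase. The step has a -23.9 kcal/mol reaction energy in electronic energy between the minima at the two ends of the path at ωB97M-V/def2-TZVP//B3LYP-D3(BJ)/def2-SVP in the gas phase.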